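The bonds to be made and broken in this step are named by the labelled atoms of the drawn reaction, `COc1ccccc1[N:8]=[N+:5]=[N-:3].C[C:4]#[C:7]Br>>COc1ccccc1-[n:8]1[n:5][n:3][c:7](Br)[c:4]1C`. As drawn, from left to right, this step is a 1,3-dipolar cycloaddition of an azide to an alkyne. Two bonds form: N8-C4 and N3-C7. The drawing marks no bond as broken outright; the triple bond between C4 and C7 is gone from the product side, where those two carbons stand as neighbours in a ring. On the left, `COc1ccccc1[N:8]=[N+:5]=[N-:3]` is an aryl azide: a benzene ring carrying the azide chain on one carbon and a methoxy group on the adjacent carbon. Within the chain, N8 is the nitrogen attached to the benzene ring, N5 is the central nitrogen with a formal positive charge, and N3 is the terminal nitrogen with a formal negative charge. The partner `C[C:4]#[C:7]Br` is a bromoalkyne with a methyl group on C4 and a bromine atom on C7. Neither alkyne carbon bears a hydrogen. On the right, `COc1ccccc1-[n:8]1[n:5][n:3][c:7](Br)[c:4]1C` is a single neutral molecule, a triazole with a five-membered ring of three nitrogen atoms and two carbon atoms. The formal charges of the azide chain have no counterpart in this drawing. In the orientation drawn, the methyl group stands on the ring carbon next to the aryl-bearing N8, and the bromine atom stands on the ring carbon next to N3. Electronic energies in the gas phase are used throughout; only the level of the energy changes: the geometries are those of B3LYP-D3(BJ)/def2-SVP; by reaction energy is meant the difference between the separate, relaxed molecules of the two sides. This step's reaction energy is -73.4 kcal/mol at B3LYP-D3(BJ)/def2-SVP and -67.4 kcal/mol at B3LYP-D3(BJ)/def2-TZVP, a shift of +6.0 kcal/mol. Over 427 counted steps of this class, the median shift is +8.2 kcal/mol, with eight of ten between +7.1 kcal/mol and +9.3 kcal/mol; among those counted, this step lies under that span. For a further step of this class, the reaction energy at B3LYP-D3(BJ)/def2-TZVP is estimated as the one at B3LYP-D3(BJ)/def2-SVP plus 8.2 kcal/mol, allowing 1.1 kcal/mol (how far the span above reaches from its median); such a margin covers the move from one level to the other and says nothing of the error left at the second. This step by the rule: -73.4 kcal/mol plus 8.2 kcal/mol comes to -65.2 kcal/mol; at B3LYP-D3(BJ)/def2-TZVP the calculation gives -67.4 kcal/mol, 2.2 kcal/mol away, outside the margin.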